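`c1ccc([C:3]#[N+:2][CH2-:4])cc1.CCOC[C:8]#[CH:5]`

Study notes, for my own use later. Reading the drawing: C3 carries the phenyl ring and is bonded to N2, which bears the formal plus charge. On the other side of N2 stands C4, a methylene end with the formal minus charge. In the other partner, C5 is the terminal alkyne carbon and holds one hydrogen, while C8 carries the ethoxymethyl group. The reaction as drawn: `c1ccc([C:3]#[N+:2][CH2-:4])cc1.CCOC[C:8]#[CH:5]>>CCOC[C:8]1=[CH:5][C:3](c2ccccc2)=[N:2][CH2:4]1`.

As drawn, from left to right, this step is a 1,3-dipolar cycloaddition of a nitrile ylide to an alkyne.

Two bonds form, C3-C5 and C4-C8. So the carbon with the phenyl ring gets joined to the terminal alkyne carbon, and the methylene end gets joined to the carbon with the ethoxymethyl group. C5-C8 and N2-C3 are each drawn triple on the left and double on the right. The phenyl ring stays on C3 and the ethoxymethyl group stays on C8. The drawn product holds a five-membered ring and carries no formal charges.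

Conventions for these notes: barriers are counted from the complex of the two partners; unless something else is named they are given in electronic energy, in the gas phase, at B3LYP-D3(BJ)/def2-SVP. Also, bond orders are Wiberg bond orders in the IAO basis.

Now follow the path, keeping an eye on the pair C3 and C5 and the pair C4 and C8. 1% into the stretch of the path in which the bonds change, the electronic energy at B3LYP-D3(BJ)/def2-SVP in the gas phase stands at 6.3 kcal/mol above the complex of the two partners; C3-C5 is 2.68 Å long (bond order 0.07), C4-C8 is 2.95 Å long (0.05).

Where does the transition state lie? The transition state comes at 30% of the stretch of the path in which the bonds change.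

How long are C3-C5 and C4-C8 at that point? 30% into the stretch of the path in which the bonds change, the electronic energy at B3LYP-D3(BJ)/def2-SVP in the gas phase stands at 8.7 kcal/mol above the complex of the two partners; C3-C5 is 2.42 Å long (bond order 0.21), C4-C8 is 2.57 Å long (0.18).

How far have the two forming bonds come there, going by bond order? The two forming bonds have made 18% of their change in bond order at the transition state, on average: by that measure (under 40% early, over 60% late) it is early; where it lies on the way, in per cent of the stretch, is another measure.

How high is the barrier? The path has a barrier in electronic energy above the complex of the two partners at B3LYP-D3(BJ)/def2-SVP in the gas phase that comes to 8.7 kcal/mol. Beside it stands a barrier in electronic energy above the complex of the two partners at ωB97M-V/def2-TZVP//B3LYP-D3(BJ)/def2-SVP in the gas phase that comes to 10.7 kcal/mol.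

The path runs in one stage.

Now the same two bonds again, C3-C5 and C4-C8, with C5 and C8 still in view. 97% into the stretch of the path in which the bonds change, the electronic energy at B3LYP-D3(BJ)/def2-SVP in the gas phase stands at 59.3 kcal/mol below the complex of the two partners; C3-C5 is 1.68 Å long (bond order 0.99), C4-C8 is 1.57 Å long (0.97). The point at 97% of that stretch is not the path's end: its energy stands 31.1 kcal/mol above the minimum at the product end of the path. Across the step, the calculation gives a reaction energy in electronic energy between the minima at the two ends of the path at B3LYP-D3(BJ)/def2-SVP in the gas phase that comes to -90.4 kcal/mol.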